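Two bonds have to be made in `c1ccc([C:7]2=[CH:4][CH:2]=[CH:9]C2)cc1.FC[CH:8]=[O:3]>>FC[C@@H:8]1[C@:7]2(c3ccccc3)C[C@@H:9]([CH:2]=[CH:4]2)[O:3]1`: C7-C8 forms, and C9-O3 forms. None has to be broken outright, but we still have to redraw what lies between them. C7-C4 drops to a single bond, C2-C9 drops to a single bond, C8-O3 drops to a single bond, and C4-C2 rises to a double bond.

As drawn, from left to right, this step is a hetero-Diels-Alder reaction of a diene with a heterodienophile.

Let us look at the partners on the board. In `[CH:2]1=[CH:9]C[C:7](c2ccccc2)=[CH:4]1`, C7 carries the phenyl ring, and the five-membered ring holds one methylene carbon between C7 and C9. In `[O:3]=[CH:8]CF`, C8 carries the fluoromethyl group. The methylene carbon stays where it is and bridges C7 and C9 in the product, `FC[C@H]1O[C@@H]2C=C[C@@]1(c1ccccc1)C2`.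

The saddle point is exo, and its reacting atoms form a ring of six atoms. We optimise it and the minima on both sides at B3LYP-D3(BJ)/def2-SVP, and every other level we use is a single point on those geometries. So we have two questions for the board. How high is the barrier at each level? And how far does each value lie from the one at the geometry's own level?

We fix the convention now: energies are given in electronic energy at B3LYP-D3(BJ)/def2-SVP in the gas phase and a barrier is counted from the separated molecules, unless something else is named.

The optimisation level itself gives a barrier of 16.4 kcal/mol in electronic energy above the separated molecules at B3LYP-D3(BJ)/def2-SVP in the gas phase. Our opening single point comes to a barrier of 15.9 kcal/mol in electronic energy above the separated molecules at B3LYP-D3(BJ)/6-31G(d)//B3LYP-D3(BJ)/def2-SVP in the gas phase. The next one has a barrier of 18.8 kcal/mol in electronic energy above the separated molecules at M06-2X/6-311+G(d,p)//B3LYP-D3(BJ)/def2-SVP in the gas phase. The third has a barrier of 17.4 kcal/mol in electronic energy above the separated molecules at PBE0-D3(BJ)/def2-TZVP//B3LYP-D3(BJ)/def2-SVP in the gas phase. The fourth gives us a barrier of 23.0 kcal/mol in electronic energy above the separated molecules at ωB97X-D/def2-TZVP//B3LYP-D3(BJ)/def2-SVP in the gas phase.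

Now we turn to the product side, taking the levels in the same sequence. We begin with a -9.4 kcal/mol reaction energy in electronic energy between the separate, relaxed molecules of the two sides at B3LYP-D3(BJ)/def2-SVP in the gas phase. The opening single point has a -9.8 kcal/mol reaction energy in electronic energy between the separate, relaxed molecules of the two sides at B3LYP-D3(BJ)/6-31G(d)//B3LYP-D3(BJ)/def2-SVP in the gas phase. The next one comes to a -12.5 kcal/mol reaction energy in electronic energy between the separate, relaxed molecules of the two sides at M06-2X/6-311+G(d,p)//B3LYP-D3(BJ)/def2-SVP in the gas phase. The third gives a -11.6 kcal/mol reaction energy in electronic energy between the separate, relaxed molecules of the two sides at PBE0-D3(BJ)/def2-TZVP//B3LYP-D3(BJ)/def2-SVP in the gas phase. The fourth has a -8.3 kcal/mol reaction energy in electronic energy between the separate, relaxed molecules of the two sides at ωB97X-D/def2-TZVP//B3LYP-D3(BJ)/def2-SVP in the gas phase.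

That leaves our second question, and we go back to the barriers, one single point at a time. For the opening one, going from B3LYP-D3(BJ)/def2-SVP to B3LYP-D3(BJ)/6-31G(d)//B3LYP-D3(BJ)/def2-SVP, in electronic energy in the gas phase, moves the barrier, counted from the separated molecules, by 0.5 kcal/mol: the two values count as about the same. On the next line of the board, going from B3LYP-D3(BJ)/def2-SVP to M06-2X/6-311+G(d,p)//B3LYP-D3(BJ)/def2-SVP, in electronic energy in the gas phase, raises the barrier, counted from the separated molecules, by 2.4 kcal/mol. For the third, going from B3LYP-D3(BJ)/def2-SVP to PBE0-D3(BJ)/def2-TZVP//B3LYP-D3(BJ)/def2-SVP, in electronic energy in the gas phase, moves the barrier, counted from the separated molecules, by 1.0 kcal/mol: the two values count as about the same. And for the fourth, going from B3LYP-D3(BJ)/def2-SVP to ωB97X-D/def2-TZVP//B3LYP-D3(BJ)/def2-SVP, in electronic energy in the gas phase, raises the barrier, counted from the separated molecules, by 6.6 kcal/mol.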